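Bonds to make and break in `CC[C:1]#[N+:5][O-:6].CC[C:9](C)=[CH2:2]>>CC[C:1]1=[N:5][O:6][C@@:9](C)(CC)[CH2:2]1`: C1-C2 and O6-C9 are the two new bonds, and no pair of bonded atoms comes apart. The step drawn here, read from left to right, is a 1,3-dipolar cycloaddition of a nitrile oxide to an alkene. On the left, the nitrile oxide is a three-atom chain of C1, N5 and O6 with an ethyl group on C1; C1 is triple-bonded to N5, N5 has a formal positive charge and O6 has a formal negative charge. Its partner is an alkene with a methylene end, C2, double-bonded to C9, and C9 carries one methyl group and one ethyl group. On the right stands one neutral molecule, a dihydroisoxazole, whose five-membered ring is made of C1, N5, O6, C9 and C2. The pairing as drawn: C1 takes the methylene end of the alkene, and O6 takes the carbon with the two alkyl groups. C1-N5 is a double bond on the product side, where the left side has a triple bond, and C2-C9 drops to a single bond. Both formal charges are gone. C9 now carries O6, C2, a methyl group and an ethyl group, four different substituents, and the product is drawn with one definite configuration at that centre. Only the level of the energy changes: the geometries are those of B3LYP-D3(BJ)/def2-SVP; by reaction energy is meant the difference between the separate, relaxed molecules of the two sides; all energies are electronic energies in the gas phase. This step's reaction energy is -45.4 kcal/mol at B3LYP-D3(BJ)/def2-SVP and -51.6 kcal/mol at ωB97M-V/def2-TZVP; that is a shift of -6.2 kcal/mol. Over 1,539 counted steps of this class, the median shift is -7.2 kcal/mol, with eight of ten between -9.6 kcal/mol and -5.8 kcal/mol; among those counted, this step lies inside that span. With a further step of this class in hand, the estimate of the reaction energy at ωB97M-V/def2-TZVP is the value at B3LYP-D3(BJ)/def2-SVP less 7.2 kcal/mol; the margin is 2.4 kcal/mol (how far the span above reaches from its median); it is the shift's spread that the margin measures: how near either level comes to the true value is another matter. For this step the rule yields -45.4 kcal/mol less 7.2 kcal/mol, that is -52.6 kcal/mol; the value computed at ωB97M-V/def2-TZVP is -51.6 kcal/mol; the difference, 1.0 kcal/mol, is inside the margin.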